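The forecaster's first thought on seeing `C/[N+:7]([CH2-:4])=[CH:2]/C.C/[CH:8]=[CH:6]/OC(F)(F)F>>C[N:7]1[CH2:4][C@@H:6](OC(F)(F)F)[C@H:8](C)[C@@H:2]1C` was that the two carbon ends on N7 differ. The step drawn here, read from left to right, is a 1,3-dipolar cycloaddition of an azomethine ylide to an alkene. Partner A is `[CH2-:4]/[N+:7](C)=[CH:2]\C`, which bears C2, C4 and N7, and partner B is `C/[CH:8]=[CH:6]/OC(F)(F)F`, which bears C6 and C8.

Reading the drawing atom by atom, C4 is a bare methylene end, C2 carries a methyl group, and N7 between them carries a methyl group of its own. On the alkene, C6 carries the trifluoromethoxy group and C8 carries a methyl group. The two new bonds are C2-C8 and C4-C6, and they close a five-membered ring of N7, C2, C8, C6 and C4.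

The forecaster expected C4 to carry the larger share of the negative charge and to have the least in its way. It expected C2 to hang back, with its methyl group in the way and, it mistakenly thought, drawing charge off that carbon, though a methyl group is in fact an electron donor. The forecaster judged that the three fluorines should mute what the oxygen gives to the double bond. That would leave C6 as the more electrophilic alkene carbon and the easier partner for C4. The forecaster expected the pairing of the two methyl-bearing carbons to be the harder one. C2-C8 should then be clearly the longer contact at the transition state, with C4-C6 the shorter.

For the height of the step, the forecaster judged that the orbital match between a high-lying ylide and a not very electron-poor alkene would be only moderate. It reasoned that bringing two partners into one cyclic transition state should also cost free energy. The forecaster concluded that the transition state should be early, with both forming bonds still long next to the final ring bonds.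

Now to the calculation, starting at the bare methylene end. The finished ring has C4-C6 measuring 1.54 Å at the product end of the path. On the way there, the saddle point has C4-C6 measuring 2.38 Å at the transition state. The forecast of 2.18 Å for C4-C6 proved 0.20 Å too short.

The pair of methyl-bearing carbons comes next. In the closed ring they show C2-C8 measuring 1.57 Å at the product end of the path. The optimised saddle point has C2-C8 measuring 2.53 Å at the transition state. The forecast of 2.40 Å for C2-C8 proved 0.13 Å too short, which counts as a hit. Set side by side, C4-C6 at the transition state, 2.38 Å, is shorter than C2-C8, 2.53 Å.

Distances are one measure of how far the new bonds have come, and electron sharing is another. By bond order is meant the Wiberg bond order in the IAO basis, by charge the IAO charge, at B3LYP-D3(BJ)/def2-SVP. The computed structure has C2-C8 with a bond order of 0.25 at the transition state and C4-C6 with a bond order of 0.28. Among the bonds already drawn in the partners, the same structure has C2-N7 with a bond order of 1.32, C4-N7 with a bond order of 1.32 and C8-C6 with a bond order of 1.62. Measured against the finished ring, C2-C8 has covered 24% of the way to its product bond order, and C4-C6 has covered 27% of the way to its product bond order. The two forming bonds have made 26% of their change in bond order on average. At the transition state, C4-C6 and C2-C8 are about equally far along. Along the path the bonds change in one stage. On where the saddle point sits along that path, the blind forecast that the transition state would be early holds: the saddle point is early.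

What passes between the partners by that point? Partner A has given up 0.19 e of charge at the transition state, and partner B has taken up 0.19 e of charge at the transition state. On the frontier orbitals, the gap from the HOMO of partner A to the LUMO of partner B at B3LYP-D3(BJ)/def2-SVP, 4.2 eV, is smaller than the gap from the HOMO of partner B to the LUMO of partner A at B3LYP-D3(BJ)/def2-SVP, 7.2 eV.

Turn now to the energies. What follows is free energy (low modes after Grimme, 1 M) at ωB97M-V/def2-TZVP on geometries from B3LYP-D3(BJ)/def2-SVP in the gas phase, with each barrier counted from the complex of the two partners, wherever nothing else is named. Bending each partner into the shape it has at the saddle point carries a price, and the electronic distortion energy of partner B at B3LYP-D3(BJ)/def2-SVP in the gas phase, 9.4 kcal/mol, is larger than that of partner A, 8.2 kcal/mol. Against that price stands an electronic interaction energy of -18.7 kcal/mol between the two distorted partners at the transition state at B3LYP-D3(BJ)/def2-SVP in the gas phase. Over the whole step, from one end of the path to the other, the calculation arrives at a -55.3 kcal/mol reaction energy at ωB97M-V/def2-TZVP//B3LYP-D3(BJ)/def2-SVP in the gas phase, in free energy (low modes after Grimme, 1 M), between the minima at the two ends of the path.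

That leaves the question a chemist planning the reaction asks of any step: how high is the climb? One set of structures, the saddle point and the minima on both sides as optimised at B3LYP-D3(BJ)/def2-SVP, gives a barrier in free energy (low modes after Grimme, 1 M) above the complex of the two partners in the gas phase of 9.3 kcal/mol at B3LYP-D3(BJ)/def2-SVP, 8.2 kcal/mol at M06-2X/6-31G(d), 8.0 kcal/mol at PBE0-D3(BJ)/def2-SVP, 9.4 kcal/mol at PBE0-D3(BJ)/def2-TZVP and 10.9 kcal/mol at ωB97M-V/def2-TZVP. The blind forecast of 20.0 kcal/mol for the barrier in free energy (low modes after Grimme, 1 M) above the complex of the two partners at ωB97M-V/def2-TZVP//B3LYP-D3(BJ)/def2-SVP in the gas phase proved 9.1 kcal/mol too high.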